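`c1ccc([N+:5](=[CH2:3])[O-:7])cc1.C[CH:8]=[CH2:4]>>C[C@@H:8]1[CH2:3][N:5](c2ccccc2)[O:7][CH2:4]1`

`c1ccc([N+:5](=[CH2:3])[O-:7])cc1.CO[CH:8]=[CH2:4]>>CO[C@H:8]1[CH2:3][N:5](c2ccccc2)[O:7][CH2:4]1`

The pair shown is made of two reactions of a single class: each time, from left to right as drawn, a 1,3-dipolar cycloaddition of a nitrone to an alkene.

The group on C8 is the single change between the two structures: a methyl group in the methyl member, a methoxy group in the methoxy member. The left-hand side of each reaction holds two separate molecules. One is the nitrone, common to both members, in which N5 carries a phenyl ring, a double bond to the methylene carbon C3 and a single bond to O7, with a formal positive charge on N5 and a formal negative charge on O7. The other is an alkene whose double bond joins C8 to the methylene carbon C4. The right-hand side of each reaction is one neutral molecule, with a ring of five atoms in the sequence C8, C3, N5, O7, C4. In both members the right-hand side has two bonds that the left-hand side lacks, C3-C8 and O7-C4. C3-N5 drops to a single bond, C8-C4 drops to a single bond, and the two formal charges are gone. The changed group sits directly on an atom whose bonds change: on the left-hand side on the alkene carbon C8, and on the right-hand side on the ring carbon C8, bonded to C3 and C4.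

The same structures, those optimised at B3LYP-D3(BJ)/def2-SVP, are used at both levels; both reaction energies are defined alike: the difference between the separate, relaxed molecules of the two sides, with the left-hand side subtracted; lower means more negative or less positive, and a lower member is named only where the two differ by more than 1.0 kcal/mol; the reaction energies compared are electronic ones, for the gas phase.

At B3LYP-D3(BJ)/def2-SVP the methyl member shows a reaction energy of -35.7 kcal/mol, the methoxy member one of -31.3 kcal/mol; the methyl member's reaction energy is the lower of the two, by 4.4 kcal/mol.

For the reaction energy at B3LYP-D3(BJ)/def2-TZVP the calculation returns -28.4 kcal/mol for the methyl member and -24.1 kcal/mol for the methoxy member; the difference comes to 4.3 kcal/mol, and the lower value belongs to the methyl member.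

The methoxy member's reaction energy less the methyl member's equals the energy of an exchange on paper, in which the methoxy member's reaction runs forwards and the methyl member's backwards.

The methyl member's reaction energy shifts by +7.3 kcal/mol between B3LYP-D3(BJ)/def2-SVP and B3LYP-D3(BJ)/def2-TZVP; the methoxy member's shifts by +7.2 kcal/mol; the difference was +4.4 kcal/mol and becomes +4.3 kcal/mol: a change of 0.1 kcal/mol.

Within the class (542 counted pairs from 654 reactions), by size, reaction energies shift by 7.4 kcal/mol in the median and differences change by 0.6 kcal/mol; eight in ten differences change by no more than 1.2 kcal/mol; a lower member is named at B3LYP-D3(BJ)/def2-SVP in 389 pairs; at B3LYP-D3(BJ)/def2-TZVP that member stays lower in 358, gives way in none, and the call is too close in 31; this pair was itself counted for the class.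

Given a further pair from this class, no correction is applied: the difference at B3LYP-D3(BJ)/def2-SVP is taken over at B3LYP-D3(BJ)/def2-TZVP, and eight times out of ten that misses by 1.2 kcal/mol or less; of the 389 ranked pairs the ranking survives in 358; single reaction energies are shifted at least twice as much, 7.4 kcal/mol against 0.6 kcal/mol in the median; the 1.2 kcal/mol reflects how the differences scatter, not how accurate either level is.

In this pair the difference changes by 0.1 kcal/mol, within the rule's 1.2 kcal/mol; at B3LYP-D3(BJ)/def2-SVP as at B3LYP-D3(BJ)/def2-TZVP, the lower reaction energy belongs to the methyl member.

How often such an estimate holds was counted on some computed cases of the class; for further cases it may hold less often.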